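The forecaster began from this drawing: `n1c2c([nH]c([nH]2)=O)[c:9](Oc2ccc(NS(c3ccccc3)(=O)=O)cc2)[cH:5][cH:1]1.[CH3:6]>>c1c(cccc1)S(=O)(Nc1ccc(O[C:9]2[C@H:5]([CH3:6])[CH:1]=Nc3c2[nH]c([nH]3)=O)cc1)=O`. The change drawn is an attack of a small carbon radical on a ring carbon of a six-membered aromatic ring. At first sight the forecaster pictured C5 turning from planar towards tetrahedral. It reasoned that the unpaired electron would move mainly onto C9. The forecaster thought the oxygen lone pair of the aryloxy group on C9 would help to stabilise that radical. It also expected the fused five-membered ring to spread the radical towards the carbon-nitrogen double bond. The addition should then be somewhat easier than addition to plain benzene or pyridine. The forecaster judged the methyl radical nearly neutral, so polar effects should be small. The main cost should be the partial loss of aromatic character in the six-membered ring. That ring was thought to be perturbed by fusion and by its donor substituents. The forecaster reasoned that joining two species into one would carry an entropy penalty on top of the electronic barrier. It concluded that these two costs would make up the free energy barrier. The step should be exothermic, so the transition state should come early. The forecaster judged that the stabilised product radical would do little to shift the length of the forming C5-C6 bond.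

Now for the energies: numbers mean gas-phase free energy (low modes after Grimme, 1 atm and 298 K), measured from the separated molecules. Behind both geometries and energies stands the neural network potential OrbMol v2. The addition faces a barrier that comes to 20.0 kcal/mol, and the blind guess of 16.0 kcal/mol for the barrier ended up 4.0 kcal/mol too low. For the overall balance the calculation sets down a reaction energy of -2.3 kcal/mol between the separate, relaxed molecules of the two sides. The path began from a single starting conformer.

Next comes the ring around the attacked carbon. In the drawing C5 sits between C1 and C9. In the drawn product C5 carries the methyl group and a hydrogen, C9 carries the aryloxy group and the unpaired electron, and C1 is doubly bonded to the ring nitrogen. The ring shows C1-C5 of length 1.38 Å at the path's start beside C5-C9 of length 1.40 Å in the path's first minimum. Next stand C1-C5 measuring 1.41 Å in the transition state and C5-C9 measuring 1.42 Å at the saddle. The ring then has C1-C5 of length 1.51 Å in the path's last minimum along with C5-C9 of length 1.50 Å in the path's last minimum.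

That leaves the new bond between the methyl carbon and the ring. The calculation shows C5-C6 measuring 1.54 Å at the product end of the path. Beside it stands C5-C6 measuring 2.16 Å in the transition structure, and the forecast of 2.31 Å for C5-C6 turned out 0.15 Å too long. The potential stands in for ωB97M-V in def2-TZVPD. A fit to DFT on related steps raised the energy of the separated reactants by four tenths of a kcal/mol.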